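Reading `CC[C@@H:5](C(C)(C)C)[C:2](=O)[CH:9]=[N+:4]=[N-:3]>>CC[C@@H:5](C(C)(C)C)[CH:9]=[C:2]=O.[N:4]#[N:3]` from the left, start with what sits on the reacting atoms. C5 is a saturated carbon carrying a hydrogen, an ethyl group and a tert-butyl group, and its fourth bond goes to the carbonyl carbon C2. C2 carries the ketone oxygen and stands between C5 and C9. C9 carries a hydrogen and the diazo group, in which N4 is bound to C9 and has the formal positive charge, while the end atom N3 has the formal negative charge. The reactant is a ketone with a diazo group on the carbon next to its carbonyl. In the reaction, C9-N4 breaks and N4-N3 rises to a triple bond, which releases a molecule of nitrogen. C5-C2 breaks, the branched alkyl group moves across to C9, and C5-C9 forms in its place. C2-C9 rises to a double bond. The organic product is a ketene: C2 now bears the oxygen and C9, and C9 bears its hydrogen and C5.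

For this reaction's class there is a card (a summary in numbers, counted over reactions of one class), made from 47 reactions that we computed ourselves; as drawn, each is a Wolff rearrangement; these reactions all start from a diazoketone whose carbonyl carbon is bound to a CH2 group or a saturated CH group. All energies here are electronic, at ωB97M-V/def2-TZVP//B3LYP-D3(BJ)/def2-SVP in the gas phase, and a barrier is measured from the minimum at the reactant end of the path. The card's barriers: median 33.9 kcal/mol; eight in ten from 32.7 kcal/mol to 37.0 kcal/mol. Tried on its own members, each left out in turn, the median of the others misses the calculated barrier by 1.4 kcal/mol on the mean; 81% of these estimates lie within two kcal/mol. Made without this reaction, the estimate is 33.9 kcal/mol. Calculated, this reaction's barrier is 32.8 kcal/mol. That lies at the lower edge of the span of the card's middle eight tenths, within 0.1 kcal/mol of that end. The estimate is 1.1 kcal/mol too high; this miss is smaller than the card's mean error, 1.4 kcal/mol. At the saddle point, C5-C9 spans 2.21 Å to 2.28 Å over the card's middle eight tenths, is estimated at 2.24 Å and calculated at 2.24 Å; C5-C2 spans 1.59 Å to 1.66 Å over the card's middle eight tenths, is estimated at 1.61 Å and calculated at 1.59 Å; C9-N4 spans 2.09 Å to 2.22 Å over the card's middle eight tenths, is estimated at 2.15 Å and calculated at 2.17 Å.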